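`O(c1[c:1]c2N(C[C@@H](CCl)c2c2c1[nH]nc2C)C(=O)OC(C)(C)C)C[CH:7]=[CH2:5]`

How long is the forming C5-C1 bond at the transition state of this step, and how high is the barrier in front of it? The step is `O(c1[c:1]c2N(C[C@@H](CCl)c2c2c1[nH]nc2C)C(=O)OC(C)(C)C)C[CH:7]=[CH2:5]>>[CH2:5]1[c:1]2c3N(C[C@@H](CCl)c3c3c([nH]nc3C)c2OC[CH:7]1)C(=O)OC(C)(C)C`. The drawing shows an attack of an aryl radical on an allyl group that makes a six-membered ring.

In the reactant C1 is the radical carbon of the benzene ring. One neighbour of C1 bears the oxygen of an allyloxy group; the other bears the carbamate nitrogen. From that oxygen the chain runs through a methylene group to C7, which carries a double bond to the terminal methylene carbon C5. The fused pyrazole ring, the chloromethyl group and the carbamate are the same in both structures. C5-C1 forms, and no bond breaks. C5-C7 becomes a single bond, and the product bears its radical centre on C7. The product holds a new six-membered ring that contains the oxygen.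

And how far has C5-C7 stretched at the transition state? The optimised reactant has C5-C7 measuring 1.32 Å at the reactant end of the path. The calculation places C5-C1 at 2.31 Å in the transition state, beside C5-C7 measuring 1.34 Å at the saddle point. The product has C5-C1 measuring 1.51 Å at the path's product end and C5-C7 at 1.48 Å at the product end of the path.

How high is the barrier, and where does the step finish? For the energies, values are gas-phase free energy (298 K and 1 atm, low modes treated after Grimme), measured from the reactant-side minimum. A neural network potential named OrbMol v2 produced both geometries and energies. For the closure, the computation shows an 8.2 kcal/mol barrier. This step carries a reaction energy of -35.2 kcal/mol from start to end of the path. A single starting conformer underlies the barrier. The potential was built to copy ωB97M-V in def2-TZVPD.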